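`O=[N+]([O-])c1ccc([C:6]2=[CH:9][C@@H:7]3[C:4](=O)[O:1][C@H:8]2[CH:3]=[CH:2]3)cc1>>O=[C:4]=[O:1].O=[N+]([O-])c1ccc(-[c:6]2[cH:8][cH:3][cH:2][cH:7][cH:9]2)cc1`

`O=[C:4]1[C@H:7]2[CH:2]=[CH:3][C@@H:8]([O:1]1)[CH:6]=[CH:9]2>>O=[C:4]=[O:1].[cH:7]1[cH:2][cH:3][cH:8][cH:6][cH:9]1`

As drawn, from left to right, either reaction is a retro-Diels-Alder loss of carbon dioxide from the bicyclic adduct of a 2-pyrone and an alkyne.

The single change between the two structures is the group on C6: the 4-nitrophenyl member carries a 4-nitrophenyl ring at that atom, and the hydrogen member carries a hydrogen atom there. Each reactant is a bicyclic lactone with the bridgehead carbons C7 and C8. Three bridges join these bridgeheads. One is the carbon-carbon double bond between C2 and C3, with C2 bonded to C7 and C3 bonded to C8. A second is the carbon-carbon double bond between C6 and C9, with C9 bonded to C7 and C6 bonded to C8. The third is the ester link, in which the carbonyl carbon C4 is bonded to C7 and the ring oxygen O1 is bonded to C8. In both reactions two bonds break, C7-C4 and C8-O1, and none forms. O1-C4 rises to a double bond, and the ester bridge leaves as carbon dioxide. The carbons C2, C3, C6, C7, C8 and C9 remain joined in their ring, which becomes a benzene ring. The changed group sits next to a reacting atom: C6 is directly bonded to C8, which loses its bond to O1, and C6 is two bonds away from C7. Besides carbon dioxide, the 4-nitrophenyl member gives a benzene ring that keeps the 4-nitrophenyl group on C6, and the hydrogen member gives benzene.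

The numbers compared are electronic energies in the gas phase; the energies at both levels rest on the geometries optimised at B3LYP-D3(BJ)/def2-SVP; gaps of 1.0 kcal/mol or less are left uncalled; either member's barrier starts from the reactant at its lowest located minimum.

At B3LYP-D3(BJ)/def2-SVP the calculation gives 15.4 kcal/mol for the 4-nitrophenyl member and 13.9 kcal/mol for the hydrogen member; the gap is 1.5 kcal/mol, and the lower barrier is the hydrogen member's.

At B3LYP-D3(BJ)/def2-TZVP one finds a barrier of 13.5 kcal/mol for the 4-nitrophenyl member and of 12.2 kcal/mol for the hydrogen member; between the two lies a gap of 1.3 kcal/mol, the hydrogen member being the lower.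

The change from B3LYP-D3(BJ)/def2-SVP to B3LYP-D3(BJ)/def2-TZVP moves the 4-nitrophenyl member's barrier by -1.9 kcal/mol and the hydrogen member's by -1.7 kcal/mol; taken as the hydrogen member's barrier less the 4-nitrophenyl member's, the gap is -1.5 kcal/mol at B3LYP-D3(BJ)/def2-SVP and -1.3 kcal/mol at B3LYP-D3(BJ)/def2-TZVP, a move of 0.2 kcal/mol.

For the 329 pairs counted in this class, which 247 reactions make up, barriers move by 1.6 kcal/mol in the median, gaps by 0.2 kcal/mol, each taken without its sign; in eight of ten pairs the gap moves by 0.3 kcal/mol at most; where the gap is called at B3LYP-D3(BJ)/def2-SVP, in 129 pairs, the order holds at B3LYP-D3(BJ)/def2-TZVP in 111, turns in none and is too close to call in 18; the class's count takes in this pair too.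

If a further pair of this class is in question, the gap at B3LYP-D3(BJ)/def2-SVP stands for the gap at B3LYP-D3(BJ)/def2-TZVP, give or take 0.3 kcal/mol in eight cases of ten; the barriers themselves move at least twice as far: 1.6 kcal/mol in the median against 0.2 kcal/mol; what is counted is what the change of level does to a pair's gap, not the error of either level.

Here the gap moves by 0.2 kcal/mol, which is within the allowance of 0.3 kcal/mol; the order of the two holds, with the hydrogen member the lower at B3LYP-D3(BJ)/def2-SVP as at B3LYP-D3(BJ)/def2-TZVP.

How often such an estimate holds was counted on some computed cases of the class; for further cases it may hold less often.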